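Which bonds change in this step, and what sits at the atoms that react?

Begin with the groups on the left side. The alkyne `O=[N+]([O-])c1ccc([C:2]#[CH:4])cc1` is a terminal one: its end carbon, C4, bears a hydrogen, and C2 bears a benzene ring. A nitro group stands on that ring, para to the alkyne, with a formal plus charge on its nitrogen and a formal minus charge on one oxygen. Its partner `Cl[B:6](Cl)[Cl:1]` is boron trichloride, a neutral molecule in which B6 bears three chlorine atoms, one of them labelled Cl1. The right side holds a single molecule, `O=[N+]([O-])c1ccc(/[C:2](=[CH:4]/[B:6](Cl)Cl)[Cl:1])cc1`, an alkene whose two carbons are C2 and C4.

As drawn, from left to right, this step is a haloboration of an alkyne, boron and the halogen adding to one side over four centres.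

The four centres here are C4, C2, B6 and Cl1. On the product side, C4-B6 is a new bond, which joins boron to the end carbon. C2-Cl1 is also new, and it places the chlorine on the carbon that bears the ring. B6-Cl1 is lost, and B6 is left with two chlorine atoms. C4-C2, drawn as a triple bond on the left, is drawn as a double bond on the right. The drawing also fixes the geometry of that double bond: Cl1 stands cis to B6, and the ring stands trans to B6.

The level is B3LYP-D3(BJ)/def2-SVP in the gas phase, for geometries and harmonic frequencies too; throughout this class two molecules become one; each reaction energy is the difference between the separate, relaxed molecules of the two sides: what the product side has, less what the reactant side has; for the free energies every species is an ideal gas at 1 atm and 298.15 K; the entropy term is minus the temperature times the change of entropy, product side less reactant side, a plus sign for entropy lost. The correction of this step is +13.2 kcal/mol: its reaction energy is -20.9 kcal/mol in electronic energy and -7.7 kcal/mol in free energy. Two molecules end as one, so free motion has turned into vibration: the entropy term alone comes to +10.8 kcal/mol; the remaining +2.4 kcal/mol of the correction comes from zero-point energy and thermal enthalpy. Across all classes, over 30,148 computed steps in which two molecules become one (none larger than 28 non-hydrogen atoms), the corrections have their median at +18.1 kcal/mol; +16.0 kcal/mol to +19.8 kcal/mol holds four in five; so the rule by the count of molecules reads, for a step of no known class: its electronic reaction energy plus 18.1 kcal/mol, with 2.1 kcal/mol as the margin. The margin is too narrow for some kinds of joining, though, whose correction is only about 15 kcal/mol. In this class by itself 87 steps are counted: a median correction of +13.9 kcal/mol, with four in five from +12.8 kcal/mol to +15.1 kcal/mol; this step's own correction lies inside that range. The class's rule gives a further step's reaction energy in free energy as its electronic reaction energy plus 13.9 kcal/mol, and its margin is 1.2 kcal/mol, and at least four in five of the counted corrections lie that near the median; both margins are on the correction between the two kinds of energy, neither on the level's own error. Worked on this step, the rule by the count of molecules gives -2.8 kcal/mol; the calculation has -7.7 kcal/mol; the two lie 4.9 kcal/mol apart, outside the count's margin of 2.1 kcal/mol. Worked with the class's median, -20.9 kcal/mol plus 13.9 kcal/mol comes to -7.0 kcal/mol, which lies 0.7 kcal/mol from the computed -7.7 kcal/mol, inside the class's margin of 1.2 kcal/mol; here the class's rule comes nearer.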